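`CC[CH:3]=[N+:6]=[N-:2].C1[CH:5]=[CH:4]1`

Let us take this case slowly, you and I, starting with the bonds. Two new bonds have to be made: C3-C5 forms and N2-C4 forms. Nothing on the drawing is cut outright. Look at the reaction as a whole: `CC[CH:3]=[N+:6]=[N-:2].C1[CH:5]=[CH:4]1>>CC[C@H:3]1[N:6]=[N:2][C@@H:4]2C[C@H:5]12`.

Who are the players? One partner is `CC[CH:3]=[N+:6]=[N-:2]`. It carries an ethyl group on C3, and C3 is joined through N6 to the terminal N2, with a formal positive charge on N6 and a formal negative charge on N2. The other partner is `C1[CH:5]=[CH:4]1`, a ring of three carbons whose double bond lies between C5 and C4. What comes out? The product `CC[C@H:3]1[N:6]=[N:2][C@@H:4]2C[C@H:5]12` holds a new ring made of C3, N6, N2, C4 and C5, fused to the old three-membered ring along C5-C4.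

Now read off what the drawing demands of the old bonds. C3-N6 drops to a single bond. C5-C4 drops to a single bond as well. The reacting atoms at the transition state form a ring of five atoms, and you can count them yourself: C3, N6, N2, C4, C5.

What is open? Three things. Where on the path does the transition state lie? How high is the barrier? And where along the way does each of the two new bonds reach its midpoint? We walk the path from the reactant end and let the calculation speak at each stop.

Two conventions before any number. On bonding, the charges are IAO charges and the bond orders are of Wiberg's kind, in the IAO basis. On energy, energies are given in electronic energy at B3LYP-D3(BJ)/def2-SVP in the gas phase, unless something else is named, and a barrier is counted from the complex of the two partners.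

Start near the reactant end and look at the two gaps that must close, from C3 to C5 and from N2 to C4. In the computed path, at 4% of the stretch of the path in which the bonds change the electronic energy at B3LYP-D3(BJ)/def2-SVP in the gas phase is 4.5 kcal/mol above the complex of the two partners, with C3-C5 at 2.59 Å (bond order 0.08), N2-C4 at 2.67 Å (0.07).

Where is the top? Here the transition state lies at 27% of the stretch of the path in which the bonds change. How does that count? Judged by how far the bond changes have come, the transition state is early. Does the path pause anywhere on the way? The path has a single stage.

And how high is that top? For the climb the optimised structures yield a barrier in electronic energy above the complex of the two partners at B3LYP-D3(BJ)/def2-SVP in the gas phase that comes to 8.3 kcal/mol. A second treatment on the same geometries returns a barrier in electronic energy above the complex of the two partners at ωB97M-V/def2-TZVP//B3LYP-D3(BJ)/def2-SVP in the gas phase that comes to 10.4 kcal/mol.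

Next, keep your eye on each new bond in turn and ask where its midpoint comes. For the carbon-carbon bond, C3-C5 is half changed at 41% of the stretch of the path in which the bonds change. For the nitrogen-carbon bond, N2-C4 is half changed at 51% of that stretch.

Now move on toward the product end. What is there to look at? Again the same two distances and their bond orders, and the energy beside them: at 76% of the stretch of the path in which the bonds change the electronic energy at B3LYP-D3(BJ)/def2-SVP in the gas phase is 29.2 kcal/mol below the complex of the two partners, with C3-C5 at 1.67 Å (bond order 0.91), N2-C4 at 1.93 Å (0.75).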